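`CO/[CH:2]=[CH:3]/[C:1]([Si](C)(C)C)=[CH:6]\[CH3:9]`

Let us start at the board with the two ends of the chain. C2 carries the methoxy group and one hydrogen, C1 in the middle carries the trimethylsilyl group, and C9 is a methyl carbon bonded to C6, with H9 as one of its three hydrogens. The step as drawn is `CO/[CH:2]=[CH:3]/[C:1]([Si](C)(C)C)=[CH:6]\[CH3:9]>>CO[CH2:2]/[CH:3]=[C:1](/[Si](C)(C)C)[CH:6]=[CH2:9]`. As drawn, from left to right, this step is a [1,5]-sigmatropic hydrogen shift.

Now we walk along the chain. H9 leaves C9, so the H9-C9 bond breaks, and the H9-C2 bond forms at the other end. Between them, C9-C6 rises to a double bond, C6-C1 drops to a single bond, C1-C3 rises to a double bond and C3-C2 drops to a single bond. In the product, C2 is a carbon with two hydrogens and the methoxy group, and C6 and C9 make a vinyl end. The trimethylsilyl group stays on C1.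

We locate the saddle point and the minima on both sides at B3LYP-D3(BJ)/def2-SVP. Every other level we bring in is a single point on those structures. What does each of those levels do to the barrier, set beside the level of the geometry? How high does the barrier stand at each? And what is the reaction energy at each? Unless something else is named, barriers are counted from the reactant at its lowest located minimum and given in electronic energy, in the gas phase, at B3LYP-D3(BJ)/def2-SVP.

We go one functional after another and, within each, one basis set after another. Our first stop is B3LYP/6-31G(d). Set against B3LYP-D3(BJ)/def2-SVP, B3LYP/6-31G(d)//B3LYP-D3(BJ)/def2-SVP raises the barrier, counted from the reactant at its lowest located minimum, by 2.0 kcal/mol; both barriers are in electronic energy in the gas phase. The second stop is B3LYP-D3(BJ)/def2-TZVP, which keeps the functional of the geometry's level and changes the basis set. Set against B3LYP-D3(BJ)/def2-SVP, B3LYP-D3(BJ)/def2-TZVP//B3LYP-D3(BJ)/def2-SVP moves the barrier, counted from the reactant at its lowest located minimum, by 0.8 kcal/mol: the two values count as about the same; both barriers are in electronic energy in the gas phase. The third stop, PBE0-D3(BJ)/def2-SVP, changes the functional and keeps the basis set of the geometry's level. Set against B3LYP-D3(BJ)/def2-SVP, PBE0-D3(BJ)/def2-SVP//B3LYP-D3(BJ)/def2-SVP lowers the barrier, counted from the reactant at its lowest located minimum, by 1.2 kcal/mol; both barriers are in electronic energy in the gas phase. The fourth stop, PBE0-D3(BJ)/def2-TZVP, pairs that functional with the basis set of the second stop. Set against B3LYP-D3(BJ)/def2-SVP, PBE0-D3(BJ)/def2-TZVP//B3LYP-D3(BJ)/def2-SVP moves the barrier, counted from the reactant at its lowest located minimum, by 0.9 kcal/mol: the two values count as about the same; both barriers are in electronic energy in the gas phase.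

How high is the saddle point, then, level by level? The barrier in electronic energy above the reactant at its lowest located minimum in the gas phase, always with the saddle point and the minima on both sides as optimised at B3LYP-D3(BJ)/def2-SVP, comes to 37.7 kcal/mol at B3LYP-D3(BJ)/def2-SVP, 39.7 kcal/mol at B3LYP/6-31G(d), 38.5 kcal/mol at B3LYP-D3(BJ)/def2-TZVP, 36.5 kcal/mol at PBE0-D3(BJ)/def2-SVP and 36.8 kcal/mol at PBE0-D3(BJ)/def2-TZVP.

What about the two ends of the path, the reactant and the product? The calculation gives a reaction energy of 8.4 kcal/mol between the reactant and the product, each at its lowest located minimum, in electronic energy at B3LYP-D3(BJ)/def2-SVP in the gas phase. Next, in the same order as before, comes a reaction energy of 8.2 kcal/mol between the reactant and the product, each at its lowest located minimum, in electronic energy at B3LYP/6-31G(d)//B3LYP-D3(BJ)/def2-SVP in the gas phase. Then we have a reaction energy of 7.3 kcal/mol between the reactant and the product, each at its lowest located minimum, in electronic energy at B3LYP-D3(BJ)/def2-TZVP//B3LYP-D3(BJ)/def2-SVP in the gas phase. The third stop brings a reaction energy of 9.1 kcal/mol between the reactant and the product, each at its lowest located minimum, in electronic energy at PBE0-D3(BJ)/def2-SVP//B3LYP-D3(BJ)/def2-SVP in the gas phase. The series ends with a reaction energy of 8.2 kcal/mol between the reactant and the product, each at its lowest located minimum, in electronic energy at PBE0-D3(BJ)/def2-TZVP//B3LYP-D3(BJ)/def2-SVP in the gas phase.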